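`C[S@@:9](=[O:4])[C:1](C)(C(C#N)C#N)[CH3:5]`

S9 carries a methyl group and the oxygen O4, and it is bonded to C1. C1 is a quaternary carbon: besides S9 it bears a methyl group, a dicyanomethyl group and C5, a second methyl carbon that holds H5. The reaction as drawn is `C[S@@:9](=[O:4])[C:1](C)(C(C#N)C#N)[CH3:5]>>C[S:9][OH:4].C[C:1](C(C#N)C#N)=[CH2:5]`. As drawn, from left to right, this step is a sulfoxide syn elimination. One bond forms, H5-O4, and two break, H5-C5 and C1-S9. C1-C5 rises to a double bond, and S9-O4 drops to a single bond.

From the structures one would expect the substitution at C1 to weaken the C1-S9 bond. The forecaster reasoned that the disubstituted alkene should stabilise the developing double bond. The barrier should then sit below that of a simple unbranched sulfoxide. The forecaster thought the transfer of H5 from an unactivated methyl group would get no particular assistance. For the overall energy, the forecaster reasoned that the bonds broken and made should leave the electronic energy uphill. The substituted alkene should reduce that uphill amount.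

The setting, unless another is named: electronic energy, ωB97M-V/def2-TZVP//B3LYP-D3(BJ)/def2-SVP, the gas phase, with a barrier measured from the reactant at its lowest located minimum. The calculation finds a 35.2 kcal/mol barrier in electronic energy above the reactant at its lowest located minimum at ωB97M-V/def2-TZVP//B3LYP-D3(BJ)/def2-SVP in the gas phase. The blind forecast of 29.0 kcal/mol for the barrier in electronic energy above the reactant at its lowest located minimum at ωB97M-V/def2-TZVP//B3LYP-D3(BJ)/def2-SVP in the gas phase was 6.2 kcal/mol too low.

The same saddle point can be quoted in several kinds of energy, each correct on its own terms. Zero-point energy brings a 31.4 kcal/mol barrier in electronic energy with zero-point energy above the reactant at its lowest located minimum at ωB97M-V/def2-TZVP//B3LYP-D3(BJ)/def2-SVP in the gas phase. Enthalpy brings a 31.3 kcal/mol barrier in enthalpy above the reactant at its lowest located minimum at ωB97M-V/def2-TZVP//B3LYP-D3(BJ)/def2-SVP in the gas phase. The next kind is free energy, with a 31.1 kcal/mol barrier in free energy (harmonic, 1 atm) above the reactant at its lowest located minimum at ωB97M-V/def2-TZVP//B3LYP-D3(BJ)/def2-SVP in the gas phase. The treatment of low modes gives a 31.2 kcal/mol barrier in free energy (low modes after Grimme, 1 atm) above the reactant at its lowest located minimum at ωB97M-V/def2-TZVP//B3LYP-D3(BJ)/def2-SVP in the gas phase. The standard state names the reference concentration at which a free energy is quoted, for a dissolved species conventionally a fixed molarity in place of a fixed gas pressure. The molar standard state brings a 31.1 kcal/mol barrier in free energy (harmonic, 1 M) above the reactant at its lowest located minimum at ωB97M-V/def2-TZVP//B3LYP-D3(BJ)/def2-SVP in the gas phase and a 31.2 kcal/mol barrier in free energy (low modes after Grimme, 1 M) above the reactant at its lowest located minimum at ωB97M-V/def2-TZVP//B3LYP-D3(BJ)/def2-SVP in the gas phase.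

The last question is where the step leads. The path ends at a 3.9 kcal/mol reaction energy in electronic energy between the minima at the two ends of the path at B3LYP-D3(BJ)/def2-SVP in the gas phase. The same minima give a 12.4 kcal/mol reaction energy in electronic energy between the minima at the two ends of the path at ωB97M-V/def2-TZVP//B3LYP-D3(BJ)/def2-SVP in the gas phase. The separated molecules give a 19.1 kcal/mol reaction energy in electronic energy between the separate, relaxed molecules of the two sides at ωB97M-V/def2-TZVP//B3LYP-D3(BJ)/def2-SVP in the gas phase. The blind forecast of 11.0 kcal/mol for the reaction energy in electronic energy between the separate, relaxed molecules of the two sides at ωB97M-V/def2-TZVP//B3LYP-D3(BJ)/def2-SVP in the gas phase was 8.1 kcal/mol too low.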